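`C/[N+:4]([CH2-:1])=[CH:7]/[C:9](C)=O.CS[C:5]#[CH:2]>>CS[C:5]1=[CH:2][CH2:1][N:4](C)[C@@H:7]1[C:9](C)=O`

`C/[N+:4]([CH2-:1])=[CH:7]/C.CS[C:5]#[CH:2]>>CS[C:5]1=[CH:2][CH2:1][N:4](C)[C@H:7]1C`

The pair shown is made of two reactions of a single class: from left to right as drawn, a 1,3-dipolar cycloaddition of an azomethine ylide to an alkyne each time.

The single change between the two drawings is the group on C7: an acetyl group in the acetyl member, a methyl group in the methyl member. The left-hand side of each member holds two molecules. One is an azomethine ylide: its methylene end, C1, carries a formal negative charge and is bonded to N4, which carries a formal positive charge and a methyl group; N4 is joined to C7 by a double bond, and C7 bears one hydrogen and the varied group. The other is an alkyne with the triple bond C5-C2, a methylthio group on C5 and a hydrogen on C2. The right-hand side of each member is one molecule, with a five-membered ring of C5, C2, C1, N4 and C7. Two bonds form, C7-C5 and C1-C2. C5 and C2 are joined by a double bond on the right, N4 and C7 by a single bond, and both formal charges are gone. No bond is lost outright. The varied group stands on C7, an atom whose bonds change, on both sides of each reaction. The acetyl group is attached through its carbonyl carbon, C9, the methyl group through its own carbon. On the right-hand side, C7 is a ring atom bonded to N4 and C5.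

Only the medium changes; the reaction energies stay electronic and at B3LYP-D3(BJ)/def2-SVP; for both members the reaction energy is taken between the separate, relaxed molecules of the two sides, right-hand side less left-hand side; a difference of 1.0 kcal/mol or less is too close to call; above that, the lower reaction energy is the more negative or less positive one; structures are not part of the comparison: reactants and products are the gas-phase ones in both media. The acetyl member has a reaction energy of -71.6 kcal/mol in the gas phase, the methyl member one of -86.8 kcal/mol; the difference comes to 15.2 kcal/mol, and the lower value belongs to the methyl member. For the reaction energy in a conductor-like polarizable continuum model of toluene the calculation returns -68.0 kcal/mol for the acetyl member and -85.1 kcal/mol for the methyl member, so that the methyl member lies 17.1 kcal/mol lower. Run the methyl member's reaction forwards and the acetyl member's backwards, on paper: the energy of that exchange is the methyl member's reaction energy less the acetyl member's. The acetyl member's reaction energy shifts by +3.6 kcal/mol between the gas phase and the conductor-like model of toluene; the methyl member's shifts by +1.7 kcal/mol; the difference was -15.2 kcal/mol and becomes -17.1 kcal/mol: a change of 1.9 kcal/mol. For this class the count runs over 545 pairs, which draw on 374 reactions: one reaction energy shifts by 2.3 kcal/mol and a pair's difference by 0.4 kcal/mol (median sizes); in eight pairs out of ten the difference changes by 0.8 kcal/mol at most; 468 pairs can be ranked in the gas phase, and in the conductor-like model of toluene the ranking is unchanged in 462, reversed in none and lost, as too close, in 6; this pair is part of that count. For a pair of the class that was not counted, take the difference in the conductor-like model of toluene to be its value in the gas phase: within 0.8 kcal/mol of that value eight times out of ten; the ranking is kept in 462 of 468 ranked pairs; the 0.4 kcal/mol of a difference compares with 2.3 kcal/mol for a reaction energy on its own: at least double; the 0.8 kcal/mol reflects how the differences scatter, not how accurate the continuum model is. For this pair the rule is off by 1.9 kcal/mol, a miss outside the 0.8 kcal/mol that covers eight pairs in ten; the ranking is the same both times: the methyl member lies lower in the gas phase and in the conductor-like model of toluene.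

How often such an estimate holds was counted on some computed cases of the class; for further cases it may hold less often.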